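Which bonds have to be made and broken in `C=C/[CH:1]=[N+:2](/C)[O-:5].C/[N:9]=[CH:7]/CC(F)F>>C=C[C@@H:1]1[N:2](C)[O:5][C@H:7](CC(F)F)[N:9]1C`? Take the drawing atom by atom, and you find two new bonds: C1-N9 forms, and O5-C7 forms. No bond is drawn as breaking outright. Instead, C1-N2 drops to a single bond, and N9-C7 drops to a single bond.

What hangs on these atoms? In the left-hand molecule, C1 carries a vinyl group, N2 carries a methyl group and the formal positive charge, and O5 carries the formal negative charge. In its partner, N9 carries a methyl group and C7 a difluoroethyl group. C1, N2, O5, C7 and N9 end up joined in a ring of five atoms, and in the product N2 and O5 are formally neutral. The step drawn here, read from left to right, is a 1,3-dipolar cycloaddition of a nitrone to an imine.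

The saddle point and the minima on both sides were optimised at B3LYP-D3(BJ)/def2-SVP in gas phase. At the saddle point the reacting atoms form a ring of five atoms, and the arrangement is endo. So you have three questions. How high is the barrier to making C1-N9 and O5-C7? What does the whole step release? And what number does each other level give on these structures?

From here on, unless the sentence names something else, read every energy as electronic energy at B3LYP-D3(BJ)/def2-SVP in the gas phase and every barrier as measured from the separated molecules. The step has a barrier of 10.2 kcal/mol at B3LYP-D3(BJ)/def2-SVP in the gas phase, in electronic energy, above the separated molecules. Across the whole step, the calculation arrives at a reaction energy of -16.3 kcal/mol at B3LYP-D3(BJ)/def2-SVP in the gas phase, in electronic energy, between the separate, relaxed molecules of the two sides.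

Now keep the basis set and leave off the dispersion term. What does the step cost then? A single point on the optimised structures yields a barrier of 19.8 kcal/mol at B3LYP/def2-SVP//B3LYP-D3(BJ)/def2-SVP in the gas phase, in electronic energy, above the separated molecules. Its counterpart for the whole step is a reaction energy of -8.3 kcal/mol at B3LYP/def2-SVP//B3LYP-D3(BJ)/def2-SVP in the gas phase, in electronic energy, between the separate, relaxed molecules of the two sides. At B3LYP-D3(BJ)/def2-SVP, in electronic energy, the D3(BJ) dispersion term lowers the barrier, counted from the separated molecules, by 9.6 kcal/mol.

Next, put the dispersion term back and take another basis set. What do you get? Another single point yields a barrier of 10.9 kcal/mol at B3LYP-D3(BJ)/6-31G(d)//B3LYP-D3(BJ)/def2-SVP in the gas phase, in electronic energy, above the separated molecules. For the whole step, you read a reaction energy of -15.7 kcal/mol at B3LYP-D3(BJ)/6-31G(d)//B3LYP-D3(BJ)/def2-SVP in the gas phase, in electronic energy, between the separate, relaxed molecules of the two sides. Set against B3LYP-D3(BJ)/def2-SVP, B3LYP-D3(BJ)/6-31G(d)//B3LYP-D3(BJ)/def2-SVP moves the barrier, counted from the separated molecules, by 0.7 kcal/mol: the two values count as about the same; both barriers are in electronic energy in the gas phase.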